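Which groups sit on the reacting atoms of `C[C:1](C)=[C:8]=O.C1C[CH:2]=[CH:9]1>>C[C:1]1(C)[C:8](=O)[C@H:9]2CC[C@@H:2]12`?

As drawn, from left to right, this step is a [2+2] cycloaddition of a ketene with an alkene to a cyclobutanone.

In the ketene `C[C:1](C)=[C:8]=O`, two methyl groups sit on C1, and the oxygen sits on C8. The alkene `[CH:2]1=[CH:9]CC1` is a ring of four carbon atoms. C2 and C9 each carry one hydrogen and one ring methylene group.

Which bonds are new on the product side? The two molecules have become one, `C[C:1]1(C)[C:8](=O)[C@H:9]2CC[C@H:2]21`. C1-C2 forms between the methyl-bearing carbon of the ketene and one alkene carbon. C8-C9 forms between the carbonyl carbon and the other alkene carbon.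

Which bonds are gone? No bond breaks outright. C1-C8 drops to a single bond, and C9-C2 drops to a single bond.

What does the new ring share with the old one? The product holds two four-membered rings that have one edge in common. That edge is the bond between C2 and C9, and both of these atoms are stereocentres as drawn.

The class is one in which two molecules become one; a single level serves throughout, B3LYP-D3(BJ)/def2-SVP in the gas phase, for geometries and harmonic frequencies too; for both reaction energies the reactant side's energy is taken off the product side's: a difference between the separate, relaxed molecules of the two sides; each species counts as an ideal gas at 1 atm, 298.15 K. This step's reaction energy: -33.2 kcal/mol in electronic energy, -16.9 kcal/mol in free energy; the correction is +16.3 kcal/mol. The entropy term alone comes to +13.4 kcal/mol: the product is one molecule where two moved and turned freely, and that motion is now vibration; the rest of the correction, +2.9 kcal/mol, is zero-point energy and thermal enthalpy. Whatever the class, over 22,021 computed steps in which two molecules become one, the largest with 28 non-hydrogen atoms, +18.1 kcal/mol is the median correction, and from +16.1 kcal/mol to +19.7 kcal/mol lie four in five; for a step whose class is not counted, that gives: electronic reaction energy plus 18.1 kcal/mol, margin 2.0 kcal/mol. The margin is too narrow for some kinds of joining, though, whose correction is only about 15 kcal/mol. In this one class 85 steps are counted: median correction +17.1 kcal/mol, four fifths of them between +16.0 kcal/mol and +18.3 kcal/mol; this step's own correction lies inside that range. Knowing the class sharpens the estimate: add 17.1 kcal/mol to the electronic reaction energy of a further step to reach the one in free energy, margin 1.2 kcal/mol, that range's farthest reach from its median; it is the correction's spread that the margin measures: how accurate the reaction energy is at this level is another matter. Worked on this step, the rule by the count of molecules gives -15.1 kcal/mol; computed: -16.9 kcal/mol; 1.8 kcal/mol apart, inside the count's margin of 2.0 kcal/mol. With the class's median instead, -33.2 kcal/mol plus 17.1 kcal/mol makes -16.1 kcal/mol, 0.8 kcal/mol away from the computed -16.9 kcal/mol, inside the class's margin of 1.2 kcal/mol; on this step the class's rule is the closer of the two.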